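`[CH2:1]=[NH+:3][CH2-:2].CC(C)(C)[CH:7]=[CH2:4]>>CC(C)(C)[C@H:7]1[CH2:2][NH:3][CH2:1][CH2:4]1`

`[CH2:1]=[NH+:3][CH2-:2].CC(C)O[CH:7]=[CH2:4]>>CC(C)O[C@@H:7]1[CH2:2][NH:3][CH2:1][CH2:4]1`

One class holds both reactions shown: taken from left to right as drawn, either one is a 1,3-dipolar cycloaddition of an azomethine ylide to an alkene.

Same in the tert-butyl member and the isopropoxy member: the azomethine ylide on the left-hand side, with N3 between its carbon ends C1 and C2, a plus charge on N3 and a minus charge on C2. Its partner on that side is an alkene with the double bond C4-C7, and C4 is a bare methylene end. The right-hand side is one neutral molecule, a ring of five atoms running C7, C2, N3, C1, C4. New on the right, for both members: the single bonds C1-C4 and C2-C7. Gone from the left: the double bonds, as C1-N3 drops to a single bond and C4-C7 drops to a single bond. The one changed group sits on C7: tert-butyl in the tert-butyl member, isopropoxy, joined through its oxygen, in the isopropoxy member. On both sides it stands directly on an atom whose bonds change: an alkene carbon on the left, a ring carbon bonded to C2 and C4 on the right.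

The structures of reactants and products were optimised once, in the gas phase, and both media use them; the level B3LYP-D3(BJ)/def2-SVP and electronic energy are common to the four reaction energies; lower means further towards the negative; at 1.0 kcal/mol or less apart, two reaction energies are too close to call; a reaction energy is, for both members, the difference between the separate, relaxed molecules of the two sides, left-hand side subtracted from right-hand side.

In the gas phase the tert-butyl member shows a reaction energy of -65.5 kcal/mol, the isopropoxy member one of -63.2 kcal/mol, so that the tert-butyl member lies 2.3 kcal/mol lower.

The tert-butyl member's reaction energy in a conductor-like polarizable continuum model of toluene amounts to -63.8 kcal/mol, the isopropoxy member's to -61.8 kcal/mol; the two differ by 2.0 kcal/mol, with the tert-butyl member the lower.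

Subtracting the tert-butyl member's reaction energy from the isopropoxy member's gives the energy of a formal exchange: the isopropoxy member's reaction forwards, the tert-butyl member's backwards.

The tert-butyl member's reaction energy shifts by +1.7 kcal/mol between the gas phase and the conductor-like model of toluene; the isopropoxy member's shifts by +1.4 kcal/mol; that takes the difference from +2.3 kcal/mol to +2.0 kcal/mol: a change of 0.3 kcal/mol.

For 381 pairs from 354 reactions of the class, 0.3 kcal/mol is the median size of a difference's change, 2.3 kcal/mol that of a reaction energy's shift; in eight pairs out of ten the change is 0.5 kcal/mol or less; ranking is possible in the gas phase for 298 pairs: in the conductor-like model of toluene the ranking comes out the same in 288, opposite in none, too close to call in 10; this pair was itself counted.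

Given a further pair from this class, the difference in the gas phase is kept as the estimate in the conductor-like model of toluene, with 0.5 kcal/mol either way covering eight cases out of ten; of the 298 ranked pairs the ranking survives in 288; for a single reaction energy the median shift is 2.3 kcal/mol, two times the difference's 0.3 kcal/mol or more; the accuracy of the continuum model is not what these counts test.

Carried over unchanged, this pair's difference would be off by 0.3 kcal/mol, within the 0.5 kcal/mol allowed; the tert-butyl member stays the lower member, in the gas phase and in the conductor-like model of toluene.

How often such an estimate holds was counted on some computed cases of the class; for further cases it may hold less often.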